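`C[CH:9]1[CH:3]=[N:8][C:6](=O)[O:7][CH2:1]1`

Bonds come before anything else. C9-C1 breaks. C6-O7 breaks. Those are the two cuts, and both lie inside the ring of `C[CH:9]1[CH:3]=[N:8][C:6](=O)[O:7][CH2:1]1`. I check the drawing: C9 carries the methyl group and is joined to C3 and to C1. C3 is doubly bonded to N8. N8 is joined to C6, the carbonyl carbon, and C6 to O7, and O7 to C1. Six atoms, one ring.

What do the cuts leave? C1 and O7 stay joined and go off as `[O:7]=[CH2:1]`. C1-O7 rises to a double bond. The other four ring atoms stay in one chain, `C/[CH:9]=[CH:3]/[N:8]=[C:6]=O`. C9-C3 rises to a double bond. C3-N8 drops to a single bond. C6-N8 rises to a double bond. Every ring bond is touched. At the saddle point the reacting atoms form a ring of six atoms.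

The saddle point and the minima on both sides were optimised at B3LYP-D3(BJ)/def2-SVP. The other two levels are single points on those geometries. My questions are plain. How high is the barrier? By how much does the number move when the level changes?

I fix the convention: energies are given in electronic energy at B3LYP-D3(BJ)/def2-SVP in the gas phase, unless something else is named, and a barrier is counted from the minimum at the reactant end of the path.

I take the shifts one level at a time. Set against B3LYP-D3(BJ)/def2-SVP, M06-2X/def2-TZVP//B3LYP-D3(BJ)/def2-SVP raises the barrier, counted from the minimum at the reactant end of the path, by 5.2 kcal/mol, both in electronic energy in the gas phase. I note that and go on. Set against B3LYP-D3(BJ)/def2-SVP, ωB97M-V/def2-TZVP//B3LYP-D3(BJ)/def2-SVP raises the barrier, counted from the minimum at the reactant end of the path, by 6.3 kcal/mol, both in electronic energy in the gas phase.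

Now the barriers themselves, in the same order of levels. For this ring opening, the barrier in electronic energy above the minimum at the reactant end of the path in the gas phase, always with the saddle point and the minima on both sides as optimised at B3LYP-D3(BJ)/def2-SVP, comes to 40.0 kcal/mol at B3LYP-D3(BJ)/def2-SVP, 45.2 kcal/mol at M06-2X/def2-TZVP and 46.3 kcal/mol at ωB97M-V/def2-TZVP.

One question remains: where does the product end of the path lie? At the geometry's own level the calculation finds a 22.0 kcal/mol reaction energy in electronic energy between the minima at the two ends of the path at B3LYP-D3(BJ)/def2-SVP in the gas phase. The next level in my order yields a 25.1 kcal/mol reaction energy in electronic energy between the minima at the two ends of the path at M06-2X/def2-TZVP//B3LYP-D3(BJ)/def2-SVP in the gas phase. The third level has a 26.9 kcal/mol reaction energy in electronic energy between the minima at the two ends of the path at ωB97M-V/def2-TZVP//B3LYP-D3(BJ)/def2-SVP in the gas phase.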